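Bonds to make and break, read off the drawing: `C[C:4](=[CH2:5])[CH:2]=[O:1].C1[CH:3]=[CH:8]1>>C[C:4]1=[CH:2][O:1][C@H:8]2C[C@H:3]2[CH2:5]1`. The step drawn here, read from left to right, is a hetero-Diels-Alder reaction of a heterodiene with an alkene. To make: C5-C3 and O1-C8. C2-O1, C5-C4 and C3-C8 each drop to a single bond, and C4-C2 rises to a double bond. The heterodiene is methacrolein, `[CH2:5]=[C:4](C)[CH:2]=[O:1]`: O1 is the carbonyl oxygen, C2 the aldehyde carbon with its hydrogen, C4 the inner carbon carrying the methyl group, C5 the methylene end. The alkene is cyclopropene, `[CH:8]1=[CH:3]C1`: C3 and C8 are its double-bonded carbons, each with one hydrogen, both bonded to the ring's methylene carbon. New in the product is a six-membered ring containing O1, fused to the three-membered ring at C3-C8, with C8 bearing O1 and C3 bearing C5. At the saddle point the reacting atoms form a ring of six atoms, exo. The two barriers told here count from the separated molecules; in this class two molecules meet at the saddle point; all at B3LYP-D3(BJ)/def2-SVP in the gas phase, the geometries and harmonic frequencies too. No vibration is ever at rest; what all of them keep at absolute zero is the zero-point energy, and its change enters the barrier. With zero-point energy the barrier of this step reads 13.7 kcal/mol, in electronic energy 12.4 kcal/mol: they differ by the correction, +1.3 kcal/mol. +1.7 kcal/mol is the median correction over 153 of the class's steps, and +1.4 kcal/mol to +2.0 kcal/mol holds four in five of them; the step told here lies under that range. On a further step of the class add 1.7 kcal/mol to the electronic barrier and keep a margin of 0.3 kcal/mol: that held in at least four of five counted steps. Checked on this step itself: 14.1 kcal/mol from the rule, 13.7 kcal/mol from the calculation, a distance of 0.4 kcal/mol, outside the margin.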